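Student: How close can somebody come to this transition state from the drawn structures alone, and how high is the barrier?

Let us begin with what the forecaster had to work with. It saw the two reactants, the two products, the list of bonds that change, the method and the medium. It saw no energy, no distance and no bond order from the calculation.

The reaction is `C[CH:9]([NH2:7])[NH2:5].[H]/[N:6]=[N:4]\[H]>>[H]/[N:7]=[CH:9]\C.[NH2:6][NH:4][NH2:5]`. To fix the names, partner A is `C[CH:9]([NH2:7])[NH2:5]`, which bears H7, N5, N7 and C9, and partner B is `[H]/[N:6]=[N:4]\[H]`, which bears N4 and N6. Reading the drawing, N6-H7 forms and N4-N5 forms. N7-H7 breaks and C9-N5 breaks. C9-N7 rises to a double bond, and N4-N6 drops to a single bond. The products are the imine `[H]/[N:7]=[CH:9]\C` and the chain of three nitrogens `[NH2:6][NH:4][NH2:5]`. The six reacting atoms H7, N7, C9, N5, N4 and N6 close a ring at the transition state, so an amino group and a hydrogen pass across in the same step.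

Now the forecast. The forecaster reasoned that moving a whole amino group through such a ring should be harder than moving a hydrogen. It argued that the carbon-nitrogen bond to be given up is strong and directional, and that the new nitrogen-nitrogen single bond is weak. The forecaster concluded that the energy spent would not be recovered at the crossing point. It thought that the hydrogen shift would help by pushing the lone pair of N7 toward C9, and that the cis shape of the diazene would offer both nitrogens conveniently. On these arguments it guessed its barrier. For the geometry, the forecaster expected C9-N5 to be stretched beyond its normal length without being broken. The forecaster pictured N7-H7 as part of a proton shuttle between two nitrogens, and it expected a moderate stretch of that bond. The forecaster assumed that heavy-atom and hydrogen changes would both stand near their midpoint, and it guessed a central transition state.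

Then the calculation. The geometry comes before the energies. The saddle point shows lengths of 1.18 Å for N6-H7 and 1.77 Å for N4-N5 and 1.44 Å for N7-H7 and 1.72 Å for C9-N5 at the transition state. For reference, the two bonds to be given up start from an N7-H7 distance of 1.02 Å at the reactant end of the path and a C9-N5 distance of 1.48 Å.

How far has each bond gone? A word on definitions: the bond orders are of Wiberg's kind, in the IAO basis and the charges are IAO charges, at B3LYP-D3(BJ)/def2-SVP. On that scale, N7-H7 stands at 65% of its change in bond order at the transition state, and C9-N5 stands at 35% of its change in bond order. For the other two bonds, N6-H7 stands at 64% of its change in bond order, and N4-N5 stands at 63% of its change in bond order. As an overall figure, the four forming and breaking bonds have made 57% of their change in bond order on average. The calculation also gives a synchronicity of 0.87 at the transition state, and the path has a single stage.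

For the energies a convention is needed: what follows is electronic energy at ωB97M-V/def2-TZVP on geometries from B3LYP-D3(BJ)/def2-SVP in the gas phase wherever nothing else is named, with each barrier counted from the complex of the two partners. The calculation gives a 63.0 kcal/mol barrier in electronic energy above the complex of the two partners at ωB97M-V/def2-TZVP//B3LYP-D3(BJ)/def2-SVP in the gas phase. Across the methods, on this one geometry the barrier in electronic energy above the complex of the two partners in the gas phase comes to 54.8 kcal/mol at B3LYP-D3(BJ)/def2-SVP, 62.1 kcal/mol at M06-2X/def2-TZVP and 63.0 kcal/mol at ωB97M-V/def2-TZVP. The step as a whole has a reaction energy of 16.0 kcal/mol in electronic energy between the minima at the two ends of the path at ωB97M-V/def2-TZVP//B3LYP-D3(BJ)/def2-SVP in the gas phase.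

Where does the cost of reaching the saddle point sit? The calculation finds 60.3 kcal/mol of electronic energy to distort partner A into its transition-state shape at B3LYP-D3(BJ)/def2-SVP in the gas phase. It finds 14.7 kcal/mol of electronic energy to distort partner B into its transition-state shape at B3LYP-D3(BJ)/def2-SVP in the gas phase. Against these stands an electronic interaction energy of -31.7 kcal/mol between the two distorted partners at the transition state at B3LYP-D3(BJ)/def2-SVP in the gas phase.

Now the guesses, one at a time. On the height of the climb: the blind forecast of 39.0 kcal/mol for the barrier in electronic energy above the complex of the two partners at ωB97M-V/def2-TZVP//B3LYP-D3(BJ)/def2-SVP in the gas phase came out 24.0 kcal/mol too low. On the bond to hydrogen: the blind forecast of 1.25 Å for N7-H7 at the transition state came out 0.19 Å too short. On the carbon-nitrogen bond: the forecast of 2.00 Å for C9-N5 came out 0.28 Å too long. On the place of the saddle point along the path: the blind forecast that the transition state would be central holds: the saddle point is central.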